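At the reactant end of the path, the two molecules share no bond, and the reaction as drawn reads `CS(=O)(=O)[N:6]=[N+:3]=[N-:1].C[C:5](C=O)=[CH2:4]>>CS(=O)(=O)[N:6]1[N:3]=[N:1][C@@:5](C)(C=O)[CH2:4]1`. As drawn, from left to right, this step is a 1,3-dipolar cycloaddition of an azide to an alkene.

The azide `CS(=O)(=O)[N:6]=[N+:3]=[N-:1]` carries a chain of three nitrogen atoms. N6 holds the sulfonyl group, N3 in the middle bears the formal positive charge, and the terminal N1 bears the formal negative charge. The alkene `[CH2:4]=[C:5](C)C=O` has its carbon-carbon double bond between C4, a methylene end, and C5, which carries a methyl group and an aldehyde group.

Reading the two sides of the drawing against each other, two bonds form: N6-C4 joins the nitrogen with the sulfonyl group to the methylene end, and N1-C5 joins the terminal nitrogen to the carbon with the two substituents. In the same step N6-N3 drops to a single bond, and C4-C5 drops to a single bond. N3-N1 is drawn double on both sides of the arrow, and the formal charges on N3 and N1 are gone from the drawn product. That product, `C[C@:5]1(C=O)[CH2:4][N:6](S(C)(=O)=O)[N:3]=[N:1]1`, holds a five-membered ring made of N6, N3, N1, C5 and C4, with the sulfonyl group still on N6 and both substituents on C5.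

Energies and bond orders come in from here on. Unless something else is named, barriers are counted from the complex of the two partners and given in electronic energy, in the gas phase, at B3LYP-D3(BJ)/def2-SVP. Bond orders are Wiberg bond orders in the IAO basis and charges are IAO charges. The pairs of atoms to look at are N6 with C4 and N1 with C5. How far apart do they stand on the climb, and what energy goes with those distances? At 23% of the stretch of the path in which the bonds change, the electronic energy at B3LYP-D3(BJ)/def2-SVP in the gas phase is 13.0 kcal/mol above the complex of the two partners, with N6-C4 at 2.22 Å (bond order 0.20), N1-C5 at 2.50 Å (0.11).

At the transition state the reacting atoms form a ring of five atoms. The path runs in one stage. Where on the stretch of bond change does this transition state lie? 41% of the stretch of the path in which the bonds change lies before the transition state. At the transition state the two forming bonds stand, on average, at 35% of their change in bond order; under 40% counts as early and over 60% as late, so it is early; the per cent of the stretch measures something else, the place on the way.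

How high does the transition state stand? The calculation gives a barrier that comes to 15.9 kcal/mol in electronic energy above the complex of the two partners at B3LYP-D3(BJ)/def2-SVP in the gas phase. Beside it stands a barrier that comes to 19.0 kcal/mol in electronic energy above the complex of the two partners at ωB97M-V/def2-TZVP//B3LYP-D3(BJ)/def2-SVP in the gas phase.

N6-C4 and N1-C5 are the two bonds that close the ring. What lengths and bond orders do they reach at the close of the stretch of bond change? At 100% of the stretch of the path in which the bonds change, the electronic energy at B3LYP-D3(BJ)/def2-SVP in the gas phase is 13.5 kcal/mol below the complex of the two partners, with N6-C4 at 1.51 Å (bond order 0.93), N1-C5 at 1.63 Å (0.87). The path goes on beyond the point at 100% of that stretch: the energy there is still 4.2 kcal/mol above the minimum at the product end of the path. The calculation gives a reaction energy that comes to -17.7 kcal/mol in electronic energy between the minima at the two ends of the path at B3LYP-D3(BJ)/def2-SVP in the gas phase.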